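`c1cnc2c(c1[C@@H](O)[C@H]1[N:7]3C/C(=C/C)[C@H](C1)CC3)cc(cc2)O.C([CH2:6][Br:8])=C`

Bonds to track: N7-C6 and C6-Br8, in `c1cnc2c(c1[C@@H](O)[C@H]1[N:7]3C/C(=C/C)[C@H](C1)CC3)cc(cc2)O.C([CH2:6][Br:8])=C>>C=C[CH2:6][N@@+:7]12CC[C@@H](C[C@H]1[C@H](O)c1ccnc3ccc(O)cc13)/C(=C\C)C2.[Br-:8]`. N7-C6 is the new bond and C6-Br8 breaks. C6 is the methylene carbon of the allyl bromide, bonded to Br8 in the reactant and to N7 in the product. N7 carries three carbons in the substrate and four in the product, where it has a formal positive charge. Br8 ends up as bromide with a formal negative charge. The secondary alcohol, the quinoline ring system and the ethylidene group are drawn unchanged on both sides.

As drawn, the step is an SN2 attack on an alkyl halide by a tertiary amine.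

Open questions for these notes: how high is the saddle point, and how many numbers can fairly be called its barrier? Does the kind of energy move the number? Does the choice of zero?

Convention for what comes next: gas-phase electronic energy is meant, counted from the separated molecules, if nothing else is said. A neural network potential named OrbMol v2 yielded both energies and geometries. On this convention this step has a barrier of 12.0 kcal/mol, in electronic energy, above the separate molecules. The path was followed from a single initial conformer.

Now the kind of energy. The next entry is free energy, with low modes treated after Grimme. In that treatment each vibration's entropy lies between that of a harmonic oscillator and that of a free rotor, the softer the vibration the closer to the rotor, while zero-point energy and enthalpy stay harmonic. Free energy (1 atm, 298 K, low modes after Grimme) in place of electronic energy lifts the barrier measured from the separate molecules by 15.2 kcal/mol. The free-energy entry in my notes is a barrier of 27.2 kcal/mol, in free energy, above the separate molecules.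

Now the zero. From where is the barrier counted when there are two partners: with the two apart, or with the two held together as one unit? The electronic barrier is 9.8 kcal/mol higher from the complex of both partners than from the isolated molecules. The step also carries a barrier of 21.8 kcal/mol, in electronic energy, above the complex of both partners. The free-energy entry to set beside it is a barrier of 23.1 kcal/mol, in free energy, above the complex of the two partners. The potential imitates ωB97M-V/def2-TZVPD.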